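In `FC(F)[C:3]([CH:2]=[C:5]=[O:4])=[O:9].[CH:8]#[CH:7]>>FC(F)[c:3]1[cH:2][c:5](=[O:4])[cH:7][cH:8][o:9]1`, the bonds to make are O9-C8 and C5-C7. The step drawn here, read from left to right, is a [4+2] cycloaddition of an alpha-oxoketene with an alkyne to a 4H-pyran-4-one. Nothing has to be broken outright: every pair of atoms bonded on the left is still bonded on the right, and the changes lie in which bonds are drawn single, double or triple. The larger starting molecule, `[O:4]=[C:5]=[CH:2][C:3](=[O:9])C(F)F`, is a ketene: C5 carries O4 through a double bond and is double-bonded to C2, which bears one hydrogen and links to C3. C3 is a ketone carbon, with O9 double-bonded to it and a difluoromethyl group as its third substituent. The partner, `[CH:8]#[CH:7]`, is acetylene, with C7 triple-bonded to C8 and one hydrogen on each carbon. The new C5-C7 bond joins the central ketene carbon to one acetylene carbon, and the new O9-C8 bond joins the ketone oxygen to the other. The product, `[O:4]=[c:5]1[cH:7][cH:8][o:9][c:3](C(F)F)[cH:2]1`, is one six-membered ring of O9 and five carbons, with O4 on C5 as the ring ketone and the difluoromethyl group on C3. As drawn there, O9-C3 drops to a single bond, C3-C2 rises to a double bond, C2-C5 drops to a single bond, and C8-C7 drops from a triple to a double bond.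

Both levels are run on one set of geometries, from B3LYP-D3(BJ)/def2-SVP; each reaction energy is taken between the separate, relaxed molecules of the two sides; the energies are electronic, in the gas phase. The reaction energy of this step is -59.1 kcal/mol at B3LYP/def2-SVP, -63.4 kcal/mol at B3LYP-D3(BJ)/def2-SVP, a shift of -4.3 kcal/mol. For this class (277 counted steps), the shift has a median of -6.0 kcal/mol, eight of ten from -7.2 kcal/mol to -4.8 kcal/mol; this step is among those counted and lies over that span. As to a further step of the class, take 6.0 kcal/mol off the value at B3LYP/def2-SVP, and the result estimates that step's reaction energy at B3LYP-D3(BJ)/def2-SVP, allowing 1.2 kcal/mol, that span's farthest reach from its median; the margin is on the shift between the two levels alone, not on how accurate either level is. Applied to this step, the rule turns -59.1 kcal/mol into -65.1 kcal/mol (less 6.0 kcal/mol); at B3LYP-D3(BJ)/def2-SVP the calculation gives -63.4 kcal/mol; the two values lie 1.7 kcal/mol apart, outside the margin.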